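Which bonds have to be made and broken in `CC(C)(c1cccc(Cl)c1)[C:6]#[CH:5].Cl[B:3](Cl)[Cl:2]>>CC(C)(c1cccc(Cl)c1)/[C:6](=[CH:5]/[B:3](Cl)Cl)[Cl:2]`?

Start with the list: C5-B3 forms, C6-Cl2 forms, and B3-Cl2 breaks. The step drawn here, read from left to right, is a haloboration of an alkyne, boron and the halogen adding to one side over four centres. The four centres are C5, C6, B3 and Cl2.

On the left stand two molecules. One is a terminal alkyne, `CC(C)(c1cccc(Cl)c1)[C:6]#[CH:5]`, with the triple bond between C5 and C6. C5 is the end carbon and carries the one alkyne hydrogen. C6 carries a quaternary carbon, which bears two methyl groups and a benzene ring with a chlorine meta to that carbon. The other molecule is boron trichloride, `Cl[B:3](Cl)[Cl:2]`, in which B3 carries three chlorines drawn alike. The label Cl2 marks the chlorine that ends on C6.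

On the right stands one molecule, an alkenyl dichloroborane, `CC(C)(c1cccc(Cl)c1)/[C:6](=[CH:5]/[B:3](Cl)Cl)[Cl:2]`. Boron sits on the terminal carbon and the chlorine on the internal carbon, next to the quaternary centre. B3 has three bonds on each side of the arrow, with carbon C5 in the place of Cl2. C5-C6 is drawn as a triple bond on the left and as a double bond on the right. The double bond is drawn with B3 and Cl2 cis to each other, and with the quaternary carbon trans to B3. Every species is drawn neutral, with no formal charge on any atom.

The level is B3LYP-D3(BJ)/def2-SVP in the gas phase, for geometries and harmonic frequencies too; throughout this class two molecules become one; both reaction energies are taken between the separate, relaxed molecules of the two sides, the reactant side's energy being taken off the product side's; 298.15 K, every species an ideal gas at 1 atm; the entropy term means minus the temperature times the entropy of the product side less that of the reactant side, so lost entropy shows as a plus. The electronic reaction energy of this step, -23.8 kcal/mol, becomes -9.3 kcal/mol in free energy: the correction amounts to +14.5 kcal/mol. Two molecules end as one, so free motion has turned into vibration: the entropy term alone comes to +12.0 kcal/mol; zero-point energy and thermal enthalpy make up the other +2.5 kcal/mol of the correction. Whatever the class, over 30,148 computed steps in which two molecules become one, the largest with 28 non-hydrogen atoms, the middle one of the corrections is +18.1 kcal/mol; four in five stay between +16.0 kcal/mol and +19.8 kcal/mol; so the rule by the count of molecules reads, for a step of no known class: its electronic reaction energy plus 18.1 kcal/mol, with 2.1 kcal/mol as the margin. That margin comes from the classes counted, most of them cycloadditions, and does not hold for every class: many steps that join two molecules add only about 15 kcal/mol. Taken by itself, this class has 87 counted steps with a median correction of +13.9 kcal/mol, and +12.8 kcal/mol to +15.1 kcal/mol holds four in five; this step lies inside that range. The class's rule gives a further step's reaction energy in free energy as its electronic reaction energy plus 13.9 kcal/mol, and its margin is 1.2 kcal/mol, that range's farthest reach from its median, which covers at least four in five of the counted steps; such a margin covers the correction alone and says nothing of how accurate either reaction energy is. For this step the estimate by the count of molecules is -5.7 kcal/mol, the computed value -9.3 kcal/mol: 3.6 kcal/mol away, outside the count's margin of 2.1 kcal/mol. The class's rule yields -23.8 kcal/mol plus 13.9 kcal/mol, that is -9.9 kcal/mol, and leaves 0.6 kcal/mol to the computed -9.3 kcal/mol: inside the class's margin of 1.2 kcal/mol; here the class's rule comes nearer.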